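Look at what sits on the reacting atoms in `CC(=O)[C:8]#[N+:7][O-:2].CC[C:5]#[C:4]C(=O)OC>>CC[c:5]1[c:8](C(C)=O)[n:7][o:2][c:4]1C(=O)OC`. The step drawn here, read from left to right, is a 1,3-dipolar cycloaddition of a nitrile oxide to an alkyne. In `CC(=O)[C:8]#[N+:7][O-:2]` an acetyl group stands directly on C8, bonded through its carbonyl carbon. From C8 the chain runs to N7 and ends at O2, with the formal positive charge on N7 and the formal negative charge on O2. C8 bears no hydrogen, and O2 bears nothing beyond N7. In `CC[C:5]#[C:4]C(=O)OC` the triple bond C5-C4 has a substituent on each end: an ethyl group on C5 and a methyl ester group on C4, bonded through the ester's carbonyl carbon. Neither alkyne carbon bears a hydrogen, and the two ends of the alkyne carry different groups. Each partner therefore brings one carbonyl group right next to a reacting carbon: the ketone carbonyl beside C8 and the ester carbonyl beside C4.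

Two bonds form in this step. C8-C5 joins the carbon bearing the acetyl group to the carbon bearing the ethyl group. O2-C4 joins the end oxygen to the carbon bearing the ester group. C8-N7 and C5-C4 are both drawn as triple bonds in the reactants and as ring bonds in the product. What is new in `CC[c:5]1[c:8](C(C)=O)[n:7][o:2][c:4]1C(=O)OC` is a five-membered ring of C5, C8, N7, O2 and C4, drawn with no formal charges, in which C5 keeps the ethyl group, C8 the acetyl group and C4 the ester group.

Gas phase, electronic energies, barriers from the separated molecules; the geometries come from B3LYP-D3(BJ)/def2-SVP. +2.8 kcal/mol: by so much this step's barrier moves from B3LYP-D3(BJ)/def2-SVP, 8.1 kcal/mol, to B3LYP-D3(BJ)/def2-TZVP, 10.9 kcal/mol. Among the 111 steps of its class computed alike the median move is +2.8 kcal/mol; between +2.2 kcal/mol and +3.8 kcal/mol lie eight of ten: this step lies inside that span. In eight of ten or more of these steps the class's median, added to the barrier at B3LYP-D3(BJ)/def2-SVP, gave the barrier at B3LYP-D3(BJ)/def2-TZVP to within 1.0 kcal/mol: on a next step of the class computed alike allow for that much. On this step itself 8.1 kcal/mol with the median added gives 10.9 kcal/mol, 0.0 kcal/mol from the 10.9 kcal/mol at B3LYP-D3(BJ)/def2-TZVP: within that allowance; without the median added the miss is 2.8 kcal/mol; this step is one of the 111 steps counted.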